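In `O=c1o[cH:1][cH:2][cH:9][c:7]1C(F)(F)F.CO[C:6]#[C:3]C>>CO[C:6]1=[C:3](C)[C@@H:1]2OC(=O)[C@@:7]1(C(F)(F)F)[CH:9]=[CH:2]2` the bonds to be made are C7-C6 and C1-C3, and the bonds that change order are C9-C2, C7-C9, C2-C1 and C6-C3. The step drawn here, read from left to right, is a Diels-Alder reaction of a 2-pyrone with an alkyne. The pyrone is a six-membered ring of five carbons and one oxygen. The ring oxygen links C1 to the carbonyl carbon, and the carbonyl carbon is bonded on its other side to C7, which bears the trifluoromethyl group. From C7 the ring runs through C9 and C2 to C1, and each of these three carbons bears one hydrogen. Drawn with localised bonds, C7, C9, C2 and C1 make up the diene, with C7-C9 and C2-C1 as its double bonds and C9-C2 as the single bond between them. The alkyne has two unlike ends: C6 bears a methoxy group and C3 bears a methyl group. The labels pair these ends with the ends of the diene. C7-C6 forms between the methoxy-bearing carbon and the carbon with the trifluoromethyl group, and C1-C3 forms between the methyl-bearing carbon and the carbon next to the ring oxygen. C7-C9 drops to a single bond, and C2-C1 drops to a single bond. C9-C2 rises to a double bond, and the triple bond C6-C3 drops to a double bond. The product holds a new six-membered carbon ring, and the carbonyl carbon and ring oxygen span it as a two-atom bridge between C1 and C7, giving a bicyclic skeleton. C7 now bears four carbons, and C1 bears a hydrogen, the ring oxygen and two carbons. Counted from the separated molecules; in this class two molecules meet at the saddle point; all at B3LYP-D3(BJ)/def2-SVP in the gas phase, the geometries and harmonic frequencies too. Zero-point energy is what a molecule's vibrations keep at absolute zero; a barrier takes in its change from starting point to saddle point. In electronic energy 15.3 kcal/mol, with zero-point energy 16.2 kcal/mol: this reaction's correction comes to +0.9 kcal/mol. Four in five of 157 counted reactions of the class show a correction from +0.5 kcal/mol to +1.0 kcal/mol, median +0.7 kcal/mol. Among these reactions a correction of +0.7 kcal/mol brought the electronic barrier to the one with zero-point energy, within a margin of 0.3 kcal/mol, in at least four cases in five. 15.3 kcal/mol plus 0.7 kcal/mol makes 16.0 kcal/mol; computed: 16.2 kcal/mol; the gap, 0.2 kcal/mol, lies inside the margin.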